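Take the step as it is drawn, from left to right: `CC(C)(C)[CH:8]=[N+:2]=[N-:3].COC(=O)[C:4]#[C:1]C(F)(F)F>>COC(=O)[C:4]1=[C:1](C(F)(F)F)[C@@H:8](C(C)(C)C)[N:2]=[N:3]1`.

The step drawn here, read from left to right, is a 1,3-dipolar cycloaddition of a diazo compound to an alkyne.

Which bonds have to be made, and which broken? You have to make two bonds, C8-C1 and N3-C4, and as drawn you break none outright. C8-N2 drops to a single bond. C1-C4 drops to a double bond.

What are you starting from? The left-hand side holds two molecules. One is a diazo compound, with the three-atom chain C8, N2, N3: N2 bears a formal plus charge and N3 a formal minus charge. A tert-butyl group and a hydrogen are attached to C8. The other molecule is an alkyne, with C1 and C4 as its triple-bonded carbons. C1 carries a trifluoromethyl group, and C4 carries a methyl ester group.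

Which end of the diazo compound meets which end of the alkyne? The carbon end, C8, bonds to C1, the carbon with the trifluoromethyl group. The nitrogen end, N3, bonds to C4, the carbon with the ester.

And what do you have on the right? You have one molecule, a ring of five atoms, in which the trifluoromethyl group and the ester stand on neighbouring ring carbons. This molecule carries no formal charges. C8 is a stereocentre here, drawn with one specific configuration.

The two reaction energies told here are taken between the separate, relaxed molecules of the two sides, as the product side's energy less the reactant side's; the geometries, the harmonic frequencies and the energies all come from one level, B3LYP-D3(BJ)/def2-SVP in the gas phase; in this class two molecules become one. The electronic reaction energy of this step, -61.9 kcal/mol, becomes -57.6 kcal/mol with zero-point energy: the correction amounts to +4.3 kcal/mol. Joining two molecules into one turns part of their free motion into vibrations; each vibration holds zero-point energy even at absolute zero, and the product side carries more of that energy. Over all 22,029 computed steps in which two molecules become one, whatever their class, none larger than 28 non-hydrogen atoms, the correction has a median of +4.5 kcal/mol, and four in five lie between +3.4 kcal/mol and +5.6 kcal/mol; where no class is known, add 4.5 kcal/mol to the electronic reaction energy and keep a margin of 1.1 kcal/mol. That count is mostly of cycloadditions, though, and a whole class of any kind can lie outside its margin. Within the class, over 479 counted steps, the correction has its median at +4.5 kcal/mol; +3.7 kcal/mol to +5.4 kcal/mol holds four of five; this step lies inside that range. On a further step of the class the estimate of the reaction energy with zero-point energy is its electronic reaction energy plus 4.5 kcal/mol, give or take 0.9 kcal/mol, that range's farthest reach from its median; the two margins come from how far the corrections scatter; the error of the level itself is in neither. The coarser rule, worked on this step, gives -57.4 kcal/mol where the calculation has -57.6 kcal/mol: 0.2 kcal/mol apart, inside the coarser rule's margin of 1.1 kcal/mol. By the class's median, -61.9 kcal/mol plus 4.5 kcal/mol, the estimate for this step is -57.4 kcal/mol: a gap of 0.2 kcal/mol to the computed -57.6 kcal/mol, inside the class's margin of 0.9 kcal/mol; here the two rules come equally near.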